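`COC(=O)Cc1cc[c:4]([N:8]=[N+:2]=[N-:6])[n:9]c1`

On the left of the step, an azide group sits on C4 of a pyridine ring, joined through N8 and running outward by way of N2 to N6. The ring nitrogen N9 stands right next to C4. An ester group hangs on a methylene link at the ring carbon across from C4. The step as drawn is `COC(=O)Cc1cc[c:4]([N:8]=[N+:2]=[N-:6])[n:9]c1>>COC(=O)Cc1cc[c:4]2[n:8][n:2][n:6][n:9]2c1`.

The step drawn here, read from left to right, is an azide-tetrazole ring closure.

Which bond is new? N9-N6 forms. The product has a five-membered ring fused to the six-membered ring.

How high should the climb to that bond be? The forecaster reasoned that the lone pair on N9 would attack N6. The forecaster judged N9 a fair nucleophile at best and N6 a fair electrophile. The forecaster expected part of the barrier to go into rotating the azide toward N9 and bending it. It thought the ester-bearing methylene would weaken N9 only slightly.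

What does the saddle point cost? Unless something else is named, an energy here is an electronic energy at ωB97M-V/def2-TZVP on geometries from B3LYP-D3(BJ)/def2-SVP in the gas phase, and a barrier is counted from the reactant at its lowest located minimum. The calculation gives a 20.0 kcal/mol barrier in electronic energy above the reactant at its lowest located minimum at ωB97M-V/def2-TZVP//B3LYP-D3(BJ)/def2-SVP in the gas phase. On the height of the climb, the blind forecast of 22.0 kcal/mol for the barrier in electronic energy above the reactant at its lowest located minimum at ωB97M-V/def2-TZVP//B3LYP-D3(BJ)/def2-SVP in the gas phase came out 2.0 kcal/mol too high, which counts as a hit.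

What becomes of that barrier in other kinds of energy? Zero-point vibration is the next term, which leaves a 19.5 kcal/mol barrier in electronic energy with zero-point energy above the reactant at its lowest located minimum at ωB97M-V/def2-TZVP//B3LYP-D3(BJ)/def2-SVP in the gas phase. Enthalpy comes next, with an 18.9 kcal/mol barrier in enthalpy above the reactant at its lowest located minimum at ωB97M-V/def2-TZVP//B3LYP-D3(BJ)/def2-SVP in the gas phase. The step on to free energy brings a 20.5 kcal/mol barrier in free energy (harmonic, 1 atm) above the reactant at its lowest located minimum at ωB97M-V/def2-TZVP//B3LYP-D3(BJ)/def2-SVP in the gas phase. A separate treatment of the low modes brings a 20.2 kcal/mol barrier in free energy (low modes after Grimme, 1 atm) above the reactant at its lowest located minimum at ωB97M-V/def2-TZVP//B3LYP-D3(BJ)/def2-SVP in the gas phase.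

The standard state of a free energy for dissolved species is the reference at which each species is counted, fixed as an amount of substance per volume and so apart from any pressure. Counted that way, the calculation arrives at a 20.5 kcal/mol barrier in free energy (harmonic, 1 M) above the reactant at its lowest located minimum at ωB97M-V/def2-TZVP//B3LYP-D3(BJ)/def2-SVP in the gas phase. The low-mode treatment then brings a 20.2 kcal/mol barrier in free energy (low modes after Grimme, 1 M) above the reactant at its lowest located minimum at ωB97M-V/def2-TZVP//B3LYP-D3(BJ)/def2-SVP in the gas phase.

From where is the climb counted? The path has a starting point of its own, which carries a 20.0 kcal/mol barrier in electronic energy above the minimum at the reactant end of the path at ωB97M-V/def2-TZVP//B3LYP-D3(BJ)/def2-SVP in the gas phase.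

Where does the step lead? The forecaster reasoned that the product would gain a new bond and a new delocalized ring. The forecaster expected three things to offset these gains: the lost azide unit, some lost delocalization in the pyridine ring, and adjacent nitrogen lone pairs. The forecaster concluded that the product would lie below the azide.

The path shows a reaction energy in electronic energy between the minima at the two ends of the path at ωB97M-V/def2-TZVP//B3LYP-D3(BJ)/def2-SVP in the gas phase that comes to -4.6 kcal/mol. The step has a reaction energy in electronic energy between the separate, relaxed molecules of the two sides at ωB97M-V/def2-TZVP//B3LYP-D3(BJ)/def2-SVP in the gas phase that comes to -4.6 kcal/mol. The calculation reports a reaction energy in electronic energy between the minima at the two ends of the path at B3LYP-D3(BJ)/def2-SVP in the gas phase that comes to 1.3 kcal/mol. The blind forecast of -4.0 kcal/mol for the reaction energy in electronic energy between the separate, relaxed molecules of the two sides at ωB97M-V/def2-TZVP//B3LYP-D3(BJ)/def2-SVP in the gas phase came out 0.6 kcal/mol too high, which counts as a hit.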